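Two bonds have to be made in `CC(=O)OC[C:1](=[C:7]=[O:9])[C:3](C)=[O:10].[CH:8]#[CH:5]>>CC(=O)OC[c:1]1[c:7](=[O:9])[cH:5][cH:8][o:10][c:3]1C`: O10-C8 and C7-C5. The step drawn here, read from left to right, is a [4+2] cycloaddition of an alpha-oxoketene with an alkyne to a 4H-pyran-4-one. No bond has to be broken outright; the other changes are changes of bond order. One reactant is a ketene: C1 is doubly bonded to C7, and C7 is doubly bonded to O9. C1 also carries an acetoxymethyl group and an acetyl group, whose carbonyl carbon C3 bears a methyl group and is doubly bonded to O10. The other reactant is ethyne, with the triple bond C8-C5 and one hydrogen on each carbon. In the product O10 is bonded to C8 and C5 to C7, which closes a six-membered ring of C1, C7, C5, C8, O10 and C3. C1-C7 and O10-C3 each drop to a single bond, C3-C1 rises to a double bond, and C8-C5 is drawn as a double bond. O9 is the carbonyl oxygen on the ring carbon C7, between C1 and C5. Barriers are heights above the separated molecules; no structure was relaxed in a solvent model: each such model acts on the gas-phase geometries as they are; every barrier here is an electronic energy at B3LYP-D3(BJ)/def2-SVP. In the gas phase this step's barrier is 16.9 kcal/mol; in a conductor-like polarizable continuum model of acetonitrile it is 19.5 kcal/mol: the change of medium shifts the barrier by +2.6 kcal/mol. In the class as counted, 277 steps, eight of ten shifts lie from +1.4 kcal/mol to +3.3 kcal/mol, around a median of +2.6 kcal/mol; this step, itself counted, lies within that span. When a further step of the class is taken up, the barrier in the conductor-like model of acetonitrile is estimated as the one in the gas phase plus 2.6 kcal/mol; the margin on that is 1.2 kcal/mol, the span's greatest distance from the median; no error of a continuum model is in that margin, only the spread of the shift. Put to this step, the rule gives 16.9 kcal/mol plus 2.6 kcal/mol, or 19.5 kcal/mol: to the tenth the barrier computed in the conductor-like model of acetonitrile; had nothing been added, 2.6 kcal/mol would lie between the two.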